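Student: How close can somebody come to this transition state with only the drawn structures in hand?

A fair way to answer is to follow one forecaster through the case. What it could see were the two reactants, the product, the list of bonds that change, and the method by which the answer was to be judged. What it could not see was any calculated number. The reaction is `C=C[C:6]#[N+:8][O-:4].CS[CH:2]=[CH2:7]>>C=C[C:6]1=[N:8][O:4][CH2:7][C@H:2]1SC`, and partner A is `C=C[C:6]#[N+:8][O-:4]`, which bears O4, C6 and N8, and partner B is `[CH2:7]=[CH:2]SC`, which bears C2 and C7. In the drawing C6-C2 forms and O4-C7 forms, so a ring of five atoms closes in the product, with the methylthio group on C2 and the vinyl group still on C6. The triple bond C6-N8 drops to a double bond, and the double bond C2-C7 drops to a single bond.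

Now the reasoning. The forecaster reasoned that both new bonds would be made in one event but unevenly. It thought that the carbon-carbon contact would be the more developed of the two, and that the oxygen end of partner A would engage later. The forecaster argued that the sulfur group on C2 should push electron density toward C7, which should help the oxygen contact somewhat, but it was probably mistaken about that help, since the oxygen is the nucleophilic end of partner A and a poor match for an electron-rich carbon. It still expected the carbon-carbon distance to be the shorter of the two at the saddle point. For the barrier, the forecaster assumed that bringing two free molecules together would add an entropic cost to the electronic climb. It thought that the vinyl group on partner A would stabilise the reactant slightly, and that the sulfide would speed the reaction through a good orbital match. With both new bonds expected to be long still and the ring unclosed, the forecaster pictured an early transition state.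

Then the calculation, starting with geometry. At the optimised saddle point the reacting atoms form a ring of five atoms, and in it we find C6-C2 measuring 2.23 Å at the transition state. On that carbon-carbon contact, the forecast of 2.20 Å for C6-C2 came out 0.03 Å too short, which counts as a hit. The other new contact is O4-C7 measuring 2.27 Å. The forecast of 2.40 Å for O4-C7 came out 0.13 Å too long, which counts as a hit. For scale, the finished ring has C6-C2 measuring 1.51 Å at the product end of the path and O4-C7 measuring 1.44 Å.

How far have the bonds come by then? A word on definitions is needed here: charges are IAO charges and bond orders are Wiberg bond orders in the IAO basis, at B3LYP-D3(BJ)/def2-SVP. By that count C6-C2 has covered 30% of the way to its product bond order at the transition state, and O4-C7 has covered 26% of the way to its product bond order. The other three bonds of the ring appear as C6-N8 with a bond order of 2.04, C2-C7 with a bond order of 1.64 and N8-O4 with a bond order of 1.41. Also, on average the two forming bonds stand at 28% of their change in bond order. As to where on the path the saddle point lies, the blind forecast that the transition state would be early holds: this is an early transition state.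

The energies remain, and they need a convention: the level is B3LYP-D3(BJ)/def2-TZVP//B3LYP-D3(BJ)/def2-SVP in the gas phase and the energies are given in free energy (harmonic, 1 atm), unless something else is named; a barrier is counted from the separated molecules. It helps to take the climb apart before quoting it. In the computed decomposition, the 19.2 kcal/mol of electronic energy to distort partner A, the 9.9 kcal/mol of electronic energy to distort partner B and the electronic interaction energy of -17.7 kcal/mol between them add up to the barrier of 11.4 kcal/mol in electronic energy above the separated molecules at B3LYP-D3(BJ)/def2-SVP in the gas phase. The ring closure as a whole has a reaction energy in free energy (harmonic, 1 atm) between the separate, relaxed molecules of the two sides at B3LYP-D3(BJ)/def2-TZVP//B3LYP-D3(BJ)/def2-SVP in the gas phase that comes to -20.3 kcal/mol. The height of the saddle point depends on the method, with a barrier in free energy (harmonic, 1 atm) above the separated molecules at M06-2X/def2-TZVP//B3LYP-D3(BJ)/def2-SVP in the gas phase that comes to 32.9 kcal/mol. Another functional yields a barrier in free energy (harmonic, 1 atm) above the separated molecules at ωB97X-D/def2-TZVP//B3LYP-D3(BJ)/def2-SVP in the gas phase that comes to 32.5 kcal/mol. The value to be judged is a barrier in free energy (harmonic, 1 atm) above the separated molecules at B3LYP-D3(BJ)/def2-TZVP//B3LYP-D3(BJ)/def2-SVP in the gas phase that comes to 28.2 kcal/mol. Against that number, the blind forecast of 22.0 kcal/mol for the barrier in free energy (harmonic, 1 atm) above the separated molecules at B3LYP-D3(BJ)/def2-TZVP//B3LYP-D3(BJ)/def2-SVP in the gas phase came out 6.2 kcal/mol too low. For steps of this kind the more reliable ωB97M-V/def2-TZVP puts the reaction energy about 12 kcal/mol lower than B3LYP-D3(BJ)/def2-TZVP does, which would make it about -32 kcal/mol in free energy for this step.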